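The ring where the bonds change, in the step `C[C:4](=[O:8])[O:7][CH2:6][CH2:5]OC=O>>C[C:4]([OH:8])=[O:7].O=CO[CH:5]=[CH2:6]`, has six atoms at the saddle point: C4, O8, H5, C5, C6, O7, and back to C4. The step drawn here, read from left to right, is an ester pyrolysis (syn elimination of an acid from a carboxylic or carbonic ester).

Now the molecules, for my own later reference. The reactant `CC(=O)OCCOC=O` is ethylene glycol carrying two different ester groups, an acetate on one oxygen and a formate on the other. The products are acetic acid `CC(=O)O` and vinyl formate `C=COC=O`. One molecule goes in and two come out.

Going through the atoms: C4 is the carbonyl carbon of the acetate. It carries a methyl group, the carbonyl oxygen O8 and the ester oxygen O7. O7 links C4 to C6. C6 is a methylene carbon bonded to C5, and besides O7 and C5 it carries just its two hydrogens. C5 is the other methylene carbon of the glycol bridge. It carries H5, a second hydrogen and the oxygen of the formate group.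

Bookkeeping for the bonds. H5-O8 forms, so the carbonyl oxygen of the acetate picks up the hydrogen from C5. H5-C5 breaks. C6-O7 breaks, and this is the bond that separates the acetate part from the two-carbon part. C5-C6 rises to a double bond, which is the vinyl unit of the product. O7-C4 rises to a double bond and C4-O8 drops to a single bond. The two oxygens on C4 trade roles: O7 ends up as the carbonyl oxygen of acetic acid, and O8 as its hydroxyl oxygen, carrying H5. That makes one bond formed, two broken and three changing order, and all six lie around the ring.

What sits at the reacting atoms, as drawn: the methyl group on C4, and the formate group on C5, the carbon that gives up H5. The formate group stays intact through the step and remains on C5 in vinyl formate. The methyl group stays on C4 in acetic acid.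

How far a bond has come means the share that it has made of its change in Wiberg bond order between the path's two ends; energies are electronic, at B3LYP-D3(BJ)/def2-SVP, in the gas phase, counted from the minimum at the reactant end of the path. This step's barrier is 49.9 kcal/mol and its reaction energy +11.9 kcal/mol. The saddle point has H5-O8 at 1.25 Å (bond order 0.41), H5-C5 at 1.37 Å (bond order 0.42) and C6-O7 at 1.93 Å (bond order 0.42). There the three forming and breaking bonds have come 54% of their way on the mean; in its class, 54 steps computed alike, the median is 53% and eight of ten lie between 50% and 55%: this step lies at the upper edge of that span. Of these steps the half with a reaction energy of +9.6 kcal/mol or under has its saddle points at a median of 52%, the other half at 54%: in this class the two halves do not part clearly; this step is of the more uphill half. Over 87 classes computed alike the classes' saddle points lie at a median of 27% in the most downhill third of the classes, by their median reaction energies (-107.9 kcal/mol to -31.5 kcal/mol), of 39% in the middle third and of 51% in the third at the uphill end (-9.5 kcal/mol to +39.7 kcal/mol); this step's class, at +9.6 kcal/mol, stands in the last third; for related steps textbooks know this direction, the more downhill the earlier the saddle point, as the Hammond postulate.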